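In `CCOc1ccc(-[c:2]2[n:4][s:9][c:7](=O)[o:5]2)s1>>CCOc1ccc([C:2]#[N+:4][S-:9])s1.O=[C:7]=[O:5]`, the bonds to be broken are C2-O5 and S9-C7. The step drawn here, read from left to right, is a loss of carbon dioxide from a 1,3,4-oxathiazol-2-one to a nitrile sulfide. The reactant `CCOc1ccc(-[c:2]2[n:4][s:9][c:7](=O)[o:5]2)s1` is built on a five-membered ring that runs C2, N4, S9, C7, O5 and closes back on C2, and it carries no formal charge. Within that ring C2-N4 is drawn as a double bond. C7 bears a carbonyl oxygen outside the ring. C2 bears a thiophene ring, joined through a carbon next to the thiophene sulfur; the other carbon next to that sulfur carries an ethoxy group. With C2-O5 and S9-C7 gone, the five-membered ring opens and separates into two molecules, and no bond appears between atoms that were apart in the reactant. One product, `CCOc1ccc([C:2]#[N+:4][S-:9])s1`, is the nitrile sulfide: a chain of C2, N4 and S9 on the thiophene ring, with C2-N4 drawn as a triple bond, a formal positive charge on N4 and a formal negative charge on S9, the end of the chain. The other product, `O=[C:7]=[O:5]`, is carbon dioxide: C7 holds the former carbonyl oxygen and O5, and C7-O5 rises to a double bond. A reaction energy is the difference between the separate, relaxed molecules of the two sides; both levels are run on one set of geometries, from B3LYP-D3(BJ)/def2-SVP; the energies are electronic, in the gas phase. For this step the calculation gives a reaction energy of 8.8 kcal/mol at B3LYP/def2-SVP and of 13.7 kcal/mol at B3LYP-D3(BJ)/def2-SVP: the reaction energy shifts by +4.9 kcal/mol. Within the class, over 261 counted steps, the median shift is +4.8 kcal/mol, with eight of ten between +4.5 kcal/mol and +5.3 kcal/mol; this step, one of those counted, lies inside that span. As to a further step of the class, add 4.8 kcal/mol to the value at B3LYP/def2-SVP, and the result estimates its reaction energy at B3LYP-D3(BJ)/def2-SVP, allowing 0.5 kcal/mol (how far the span above reaches from its median); that margin is on the change of level alone. For this step the rule yields 8.8 kcal/mol plus 4.8 kcal/mol, that is 13.6 kcal/mol; the calculation at B3LYP-D3(BJ)/def2-SVP has 13.7 kcal/mol; the difference, 0.1 kcal/mol, is inside the margin.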